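What has to change in `O=[N+]([O-])[C:1]1=[CH:2][C:5](=O)[CH2:6]1>>O=[N+]([O-])[C:1]([CH:2]=[C:5]=O)=[CH2:6]`? The drawing marks one bond to break, C5-C6, and none to form. The ring as drawn has four atoms, C1, C2, C5 and C6, with the nitro group on C1 and the carbonyl oxygen on C5. Read across the arrow, C1-C6 rises to a double bond, C2-C5 rises to a double bond, and C1-C2 drops to a single bond. The step drawn here, read from left to right, is an electrocyclic ring opening of a cyclobutenone to a vinylketene.

A sceptic asks next what any barrier for this step is worth. The saddle point and the minima on both sides were optimised at B3LYP-D3(BJ)/def2-SVP, and that level alone gave their structures. Every other level met here is a single point on those structures. Two things have to be known. How high is the climb at the level that found the structures? And what number does each other level return for this same saddle point?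

The setting, unless another is named: electronic energy, B3LYP-D3(BJ)/def2-SVP, the gas phase, with a barrier measured from the reactant at its lowest located minimum. For the climb from `O=C1C=C([N+](=O)[O-])C1` to the saddle point, the calculation finds a barrier of 22.7 kcal/mol at B3LYP-D3(BJ)/def2-SVP in the gas phase, in electronic energy, above the reactant at its lowest located minimum. What becomes of that number on a change of level? The first single point on those structures brings a barrier of 26.8 kcal/mol at M06-2X/6-31G(d)//B3LYP-D3(BJ)/def2-SVP in the gas phase, in electronic energy, above the reactant at its lowest located minimum. A second one brings a barrier of 25.9 kcal/mol at ωB97M-V/def2-TZVP//B3LYP-D3(BJ)/def2-SVP in the gas phase, in electronic energy, above the reactant at its lowest located minimum. The third brings a barrier of 27.7 kcal/mol at ωB97X-D/def2-SVP//B3LYP-D3(BJ)/def2-SVP in the gas phase, in electronic energy, above the reactant at its lowest located minimum.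

The other end of the path has its own question: where does `C=C(C=C=O)[N+](=O)[O-]` lie against `O=C1C=C([N+](=O)[O-])C1`? At the level of the geometry, the calculation reports a reaction energy of -14.0 kcal/mol at B3LYP-D3(BJ)/def2-SVP in the gas phase, in electronic energy, between the reactant and the product, each at its lowest located minimum. The first single point assigns the same pair of minima a reaction energy of -9.5 kcal/mol at M06-2X/6-31G(d)//B3LYP-D3(BJ)/def2-SVP in the gas phase, in electronic energy, between the reactant and the product, each at its lowest located minimum. From the second comes a reaction energy of -9.9 kcal/mol at ωB97M-V/def2-TZVP//B3LYP-D3(BJ)/def2-SVP in the gas phase, in electronic energy, between the reactant and the product, each at its lowest located minimum. The third returns a reaction energy of -8.3 kcal/mol at ωB97X-D/def2-SVP//B3LYP-D3(BJ)/def2-SVP in the gas phase, in electronic energy, between the reactant and the product, each at its lowest located minimum.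

One question remains for the saddle point. How far, and in which direction, does each barrier stand from the number at the level of the geometry? The answer has to be taken level by level, in the same order as before. Beginning again with the first single point, with B3LYP-D3(BJ)/def2-SVP as the reference, M06-2X/6-31G(d)//B3LYP-D3(BJ)/def2-SVP gives a barrier, counted from the reactant at its lowest located minimum, that is 4.1 kcal/mol higher, in electronic energy in the gas phase. For the second, with B3LYP-D3(BJ)/def2-SVP as the reference, ωB97M-V/def2-TZVP//B3LYP-D3(BJ)/def2-SVP gives a barrier, counted from the reactant at its lowest located minimum, that is 3.2 kcal/mol higher, in electronic energy in the gas phase. And for the third, with B3LYP-D3(BJ)/def2-SVP as the reference, ωB97X-D/def2-SVP//B3LYP-D3(BJ)/def2-SVP gives a barrier, counted from the reactant at its lowest located minimum, that is 5.0 kcal/mol higher, in electronic energy in the gas phase.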